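Which bonds change in `CC[N+:3](=[CH2:7])[O-:9].CCN(C)[C:5]#[N:8]>>CCN(C)[C:5]1=[N:8][CH2:7][N:3](CC)[O:9]1`, between which labelled atoms, and what does each reacting atom bear as drawn? The bonds change in a ring of five reacting atoms at the saddle point: N3, C7, N8, C5 and O9, with O9 joined back to N3. The step drawn here, read from left to right, is a 1,3-dipolar cycloaddition of a nitrone to a nitrile. The nitrone is `[CH2:7]=[N+:3]([O-:9])CC`. Its N3 carries an ethyl group and a formal positive charge, and it is double-bonded to C7 and single-bonded to O9. C7 is a methylene end with two hydrogens and no other substituent. O9 has no other neighbour and carries the formal negative charge. The nitrile is `CCN(C)[C:5]#[N:8]`. Its C5 is triple-bonded to N8 and also bears an amino nitrogen, which carries one methyl and one ethyl group. N8 is the terminal atom and has no substituent. Two bonds form, both between the two molecules. C7-N8 forms, joining the methylene carbon of the nitrone to the nitrile nitrogen. O9-C5 forms, joining the nitrone oxygen to the nitrile carbon. C7-N3 drops to a single bond. N8-C5 drops from a triple to a double bond. N3-O9 is drawn as a single bond on both sides of the arrow. The product `CC[N:3]1[CH2:7][N:8]=[C:5](N(C)CC)[O:9]1` is a five-membered ring with no formal charges, and the links C7-N8 and O9-C5 are new in it; C5 now bears O9, the amino nitrogen and its double bond to N8, while N3 bears the ethyl group, C7 and O9. Counted from the separated molecules; in this class two molecules meet at the saddle point; all at B3LYP-D3(BJ)/def2-SVP in the gas phase, the geometries and harmonic frequencies too. Added here is the change in zero-point energy, the energy that a molecule's vibrations keep even at absolute zero. 5.8 kcal/mol in electronic energy, 7.7 kcal/mol with zero-point energy: a correction of +1.9 kcal/mol. 49 reactions counted for the class: a median correction of +1.5 kcal/mol, four in five between +1.1 kcal/mol and +1.7 kcal/mol. A margin of 0.4 kcal/mol around the electronic barrier plus 1.5 kcal/mol took in at least four in five of these reactions: keep it for a further reaction. Here: 7.3 kcal/mol by the sum, 7.7 kcal/mol by the calculation: 0.4 kcal/mol apart, inside the margin.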